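Study note, one step: `CC(C)[C:10]([C:6](C)=[O:9])=[C:7]=[O:3].FC(F)(F)[CH:1]=[O:4]>>CC(C)[C:10]1=[C:6](C)[O:9][C@@H:1](C(F)(F)F)[O:4][C:7]1=[O:3]`

The forecaster thought at once that the ketene carbon C7 should be strongly electrophilic and should invite attack by the carbonyl oxygen O4. On that alone it expected C7-O4 to run strongly in front. The forecaster argued that the trifluoromethyl group on C1 should weaken O4 as a nucleophile and should make C1 an unusually strong electrophile. It concluded that the attack of O9 on C1 should also be well advanced. It expected a fairly balanced geometry, with C7-O4 the shorter of the two forming bonds because it judged C7 the most electron-poor centre overall. The forecaster reasoned that the in-plane lone pair of O9 should spare the closure the cost of orbital rotation, and that the aldehyde should bring the barrier down further. The forecaster inferred a figure for the barrier from this. It pictured the ring still open at the saddle point and the pi systems only partly consumed, and it concluded that the transition state should be central.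

Back to the drawing. As drawn, from left to right, this step is a [4+2] cycloaddition of an alpha-oxoketene with a carbonyl compound to a 1,3-dioxin-4-one. Partner A is `C[C:6](=[O:9])[C:10](=[C:7]=[O:3])C(C)C`, which bears O3, C6, C7, O9 and C10, and partner B is `[O:4]=[CH:1]C(F)(F)F`, which bears C1 and O4. C7 carries O3 and is bonded to C10. C10 carries the isopropyl group and is bonded to C6, which carries the methyl group and O9. C1 carries O4, a hydrogen and the trifluoromethyl group. O9-C1 forms and C7-O4 forms. C6-C10 rises to a double bond, O9-C6 drops to a single bond, C10-C7 drops to a single bond, and C1-O4 drops to a single bond. The product holds a six-membered ring.

Now the height of the climb. The level is ωB97M-V/def2-TZVP//B3LYP-D3(BJ)/def2-SVP in the gas phase and the energies are given in electronic energy, unless something else is named; a barrier is counted from the complex of the two partners. The calculation gives a barrier of 8.7 kcal/mol in electronic energy above the complex of the two partners at ωB97M-V/def2-TZVP//B3LYP-D3(BJ)/def2-SVP in the gas phase. The blind forecast of 11.0 kcal/mol for the barrier in electronic energy above the complex of the two partners at ωB97M-V/def2-TZVP//B3LYP-D3(BJ)/def2-SVP in the gas phase came out 2.3 kcal/mol too high. The path runs in one stage. The step as a whole comes to a -28.9 kcal/mol reaction energy in electronic energy between the minima at the two ends of the path at ωB97M-V/def2-TZVP//B3LYP-D3(BJ)/def2-SVP in the gas phase.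

What does reaching the saddle point cost each partner? The electronic distortion energy of partner B at B3LYP-D3(BJ)/def2-SVP in the gas phase, 5.5 kcal/mol, is smaller than that of partner A, 14.2 kcal/mol. Against that cost stands an electronic interaction energy of -20.4 kcal/mol between the two distorted partners at the transition state at B3LYP-D3(BJ)/def2-SVP in the gas phase.

Next, the frontier orbitals. Partner A brings the HOMO of partner A at -6.7 eV at B3LYP-D3(BJ)/def2-SVP, and partner B brings the LUMO of partner B at -2.2 eV at B3LYP-D3(BJ)/def2-SVP. Setting both directions side by side, the gap from the HOMO of partner A to the LUMO of partner B at B3LYP-D3(BJ)/def2-SVP, 4.5 eV, is smaller than the gap from the HOMO of partner B to the LUMO of partner A at B3LYP-D3(BJ)/def2-SVP, 6.9 eV.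

On to the geometry of the saddle point. The optimised structure has an O9-C1 distance of 1.97 Å at the transition state. The forecast of 2.05 Å for O9-C1 came out 0.08 Å too long, which counts as a hit. The other forming bond comes in with a C7-O4 distance of 2.15 Å. The forecast of 1.90 Å for C7-O4 came out 0.25 Å too short. The forecast that C7-O4 would be the shorter of the two forming bonds does not hold: O9-C1 is the shorter. For comparison, the ring closes with an O9-C1 distance of 1.40 Å at the product end of the path and a C7-O4 distance of 1.39 Å.

Electrons next. By bond order is meant the Wiberg bond order in the IAO basis, by charge the IAO charge, at B3LYP-D3(BJ)/def2-SVP. Partner A has given up 0.11 e of charge at the transition state, and partner B has taken up 0.11 e of charge at the transition state. Among the bonds of partner A that change their order, the saddle point shows C6-C10 with a bond order of 1.24 at the transition state, O9-C6 with a bond order of 1.54 and C10-C7 with a bond order of 1.41.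

How far have the forming bonds come? O9-C1 has covered 27% of the way to its product bond order, and C7-O4 has covered 17% of the way to its product bond order. On average the two forming bonds stand at 22% of their change in bond order, with a synchronicity of 0.77 at the transition state. The blind forecast that the transition state would be central does not hold: the saddle point is early.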